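Let me see what I have before anything changes. The first structure is `[H]/N=C(/C)C(N)CO`, and with labels it reads `[H]/[N:5]=[C:10](/C)[CH:1]([NH2:3])[CH2:7][OH:8]`. I read it atom by atom. C10 is an imine carbon. It is double-bonded to N5. It also carries a methyl group and C1. C1 is next. It holds an amino group, whose nitrogen is N3, and H3 is one of the hydrogens on N3. C1 also holds C7. C7 is a methylene carbon, and the hydroxyl oxygen O8 sits on it. This is an open chain of atoms, with no ring and no formal charge.

Which of several like atoms carries a label into the next step is our convention, no finding; otherwise an atom keeps its label throughout. From the first structure to the last, by the labels: C10-C7, O8-C1 and N5-H3 are there at the end and were not at the start; C1-C10, C7-O8, N3-H3 and C1-C7 were there at the start and are not at the end; C10-O8 forms and breaks again on the way.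

What do I have to work out? Which bonds change in each step? Which molecules stand on each side? How high is each barrier?

I begin with the first step. In step 1 C10-O8 forms and C1-C10 and C7-O8 break. The reacting atoms are C10, C1, C7 and O8. At the saddle point they form a ring of four atoms. Now I read the product side. It is two molecules, `C=CN` and `[H]/N=C(/C)O`. I take `[H]/[N:5]=[C:10](/C)[OH:8]` and check it. The oxygen O8 is bonded to the imine carbon C10, beside the methyl group and N5. I take `[NH2:3][CH:1]=[CH2:7]` and check that too. C1 holds its amino group, and its only carbon neighbour is C7. C1-C7 rises to a double bond. One open chain has become two small molecules.

Now I need an energy. What is given here are electronic energies, without zero-point or thermal corrections, at B3LYP-D3/TZVP in the gas phase, and a barrier counts from the side before its step, each molecule optimised on its own. The RGD1 data set reports no path followed from any of these saddle points at a DFT level: it tied each to its reaction by a trained classifier; the energies, at B3LYP-D3/TZVP, are the set's; the bond orders and charges, at B3LYP-D3(BJ)/def2-SVP on its geometries, are ours. For this step the calculation finds a barrier of 75.6 kcal/mol for step 1. The way back has a reverse barrier of 69.3 kcal/mol for step 1. Between the two sides stands a reaction energy of 6.2 kcal/mol for step 1. That step is fixed, and I turn to the next.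

In the second step the two molecules are the reactants. In step 2 C10-C7 and O8-C1 form and C10-O8 breaks. The reacting atoms are C10, C7, C1 and O8, and at the saddle point they form a ring of four atoms. The product is one molecule, `[H]/N=C(/C)CC(N)O`, labelled `[H]/[N:5]=[C:10](/C)[CH2:7][CH:1]([OH:8])[NH2:3]`. I read it off. C10 is bonded to the methylene carbon C7. C7 is bonded to C1. C1 carries both the hydroxyl oxygen O8 and the amino nitrogen N3. C1-C7 drops to a single bond. The imine carbon and the hydroxyl group sit on the two carbons of what was drawn as a double bond, one on each.

I want the picture at the saddle point itself. Bond orders are Wiberg bond orders in the IAO basis and charges are IAO charges, at B3LYP-D3(BJ)/def2-SVP on the data set's geometries. How far has each bond come there? The optimised structure has 1.65 Å for C10-C7 and 2.16 Å for O8-C1 and 1.73 Å for C10-O8 at the saddle point of step 2. For the three bonds that form or break I read a C10-C7 bond order of 0.78, an O8-C1 bond order of 0.22 and a C10-O8 bond order of 0.53. Between the two alkene carbons there is a C1-C7 bond order of 1.14. How high is it? The climb comes out as a barrier of 51.9 kcal/mol for step 2. In the other direction I have a reverse barrier of 60.2 kcal/mol for step 2. The two sides differ by a reaction energy of -8.3 kcal/mol for step 2. Fixed. Next.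

The third step is a hydrogen transfer joined to a carbon-carbon cleavage. In step 3 N5-H3 forms and N3-H3 and C1-C7 break. The reacting atoms are N5, C10, C7, C1, N3 and H3. At the saddle point they form a ring of six atoms. In the reactant H3 sits on the amino nitrogen N3. In the products it sits on N5. The product side is two molecules, `[H]/N=C/O` and `C=C(C)N`. I check `[H]/[N:3]=[CH:1]/[OH:8]`. C1 holds O8 and N3 and one hydrogen. C1-N3 rises to a double bond. I check `C[C:10]([NH2:5])=[CH2:7]`. N5 is an amino nitrogen here, with the former H3 on it, and C10 keeps its methyl group. C7-C10 rises to a double bond. C10-N5 drops to a single bond.

What does this saddle point look like? In the computed geometry I find 1.41 Å for N5-H3 and 1.22 Å for N3-H3 and 2.35 Å for C1-C7 at the saddle point of step 3. The bonds that form or break show an N5-H3 bond order of 0.35, an N3-H3 bond order of 0.54 and a C1-C7 bond order of 0.31. The three that only change their order show a C1-N3 bond order of 1.43, a C7-C10 bond order of 1.49 and a C10-N5 bond order of 1.37. The energy comes as a barrier of 40.4 kcal/mol for step 3. The reverse reaction has a reverse barrier of 26.2 kcal/mol for step 3. Across the step there is a reaction energy of 14.2 kcal/mol for step 3. All three steps are fixed now.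

What does the profile look like when I put every side and every saddle point on one scale?

No number here says that a molecule would take this road. Each step stands in the data set as an entry of its own, and we have laid them end to end: one entry's product side is the next entry's reactant side, and its energies in the two entries agree within 0.05 kcal/mol. I take the sides as they come. I note the products of step 1 lying 6.2 kcal/mol above the starting molecule. Then I note the product of step 2 lying 2.1 kcal/mol below the starting molecule. Now the saddle points. There is the saddle point of step 1 lying 75.6 kcal/mol above the starting molecule. There is the saddle point of step 2 lying 58.1 kcal/mol above the starting molecule. And there is the saddle point of step 3 lying 38.3 kcal/mol above the starting molecule. On where this road finishes: the end of this chain lies 12.1 kcal/mol above the starting molecule. On the summit: no point of this chain lies higher than the saddle point of step 1, 75.6 kcal/mol above the starting molecule. On the second saddle point, piece by piece: the saddle point of step 2 lies 58.1 kcal/mol above the starting molecule: the products of step 1 lie 6.2 kcal/mol above the starting molecule, and step 2's barrier of 51.9 kcal/mol comes on top of that. And with the three steps set against each other: the largest barrier, 75.6 kcal/mol, is step 1's, and no rise to a later saddle point is larger: judged by electronic energy, step 1 is the slowest step of this chain.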